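`C/[N:3]=[CH:1]/[O:4][C:2](=O)c1cccc(C(F)(F)F)c1`

N3 carries a methyl group and is joined by a double bond to C1, a carbon that bears one hydrogen and the oxygen O4. O4 links C1 to C2, the carbonyl carbon of an acyl group, and C2 is attached to a benzene ring with a trifluoromethyl group on it. The reaction as drawn is `C/[N:3]=[CH:1]/[O:4][C:2](=O)c1cccc(C(F)(F)F)c1>>C[N:3]([CH:1]=[O:4])[C:2](=O)c1cccc(C(F)(F)F)c1`. As drawn, from left to right, this step is a Mumm rearrangement. Reading the two sides against each other, N3-C2 forms and O4-C2 breaks. C1-O4 rises to a double bond and C1-N3 drops to a single bond, so C1 is a formyl carbon on the right-hand side. N3 there carries three carbon neighbours: the methyl group, the formyl group and the acyl group.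

The saddle point of this step and the minima on both sides were optimised at B3LYP-D3(BJ)/def2-SVP in the gas phase, and each other level named below is a single point on those geometries. How high is the barrier at the level of the geometry? How far does the number differ from level to level? And what does each level give for the energy between the two sides?

For the energies, unless something else is named, an energy here is an electronic energy at B3LYP-D3(BJ)/def2-SVP in the gas phase, and a barrier is counted from the reactant at its lowest located minimum. At B3LYP-D3(BJ)/def2-SVP, in electronic energy, the D3(BJ) dispersion term lowers the barrier, counted from the reactant at its lowest located minimum, by 1.8 kcal/mol. Next come three single-point levels that share one functional and differ in basis set. For the first of them, going from B3LYP-D3(BJ)/def2-SVP to M06-2X/6-31G(d)//B3LYP-D3(BJ)/def2-SVP, in electronic energy in the gas phase, raises the barrier, counted from the reactant at its lowest located minimum, by 5.3 kcal/mol. For the second, going from B3LYP-D3(BJ)/def2-SVP to M06-2X/6-311+G(d,p)//B3LYP-D3(BJ)/def2-SVP, in electronic energy in the gas phase, raises the barrier, counted from the reactant at its lowest located minimum, by 4.3 kcal/mol. For the third, going from B3LYP-D3(BJ)/def2-SVP to M06-2X/def2-TZVP//B3LYP-D3(BJ)/def2-SVP, in electronic energy in the gas phase, raises the barrier, counted from the reactant at its lowest located minimum, by 4.7 kcal/mol. The remaining level has another functional and another basis set, again with the dispersion term. Going from B3LYP-D3(BJ)/def2-SVP to PBE0-D3(BJ)/def2-TZVP//B3LYP-D3(BJ)/def2-SVP, in electronic energy in the gas phase, moves the barrier, counted from the reactant at its lowest located minimum, by 0.7 kcal/mol, which counts as about the same.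

The barriers themselves come in the same order. The series opens with a 22.8 kcal/mol barrier in electronic energy above the reactant at its lowest located minimum at B3LYP-D3(BJ)/def2-SVP in the gas phase. Next stands a 24.6 kcal/mol barrier in electronic energy above the reactant at its lowest located minimum at B3LYP/def2-SVP//B3LYP-D3(BJ)/def2-SVP in the gas phase. The group of three begins with a 28.1 kcal/mol barrier in electronic energy above the reactant at its lowest located minimum at M06-2X/6-31G(d)//B3LYP-D3(BJ)/def2-SVP in the gas phase. Its second member has a 27.1 kcal/mol barrier in electronic energy above the reactant at its lowest located minimum at M06-2X/6-311+G(d,p)//B3LYP-D3(BJ)/def2-SVP in the gas phase. Its third member has a 27.5 kcal/mol barrier in electronic energy above the reactant at its lowest located minimum at M06-2X/def2-TZVP//B3LYP-D3(BJ)/def2-SVP in the gas phase. The series closes with a 22.0 kcal/mol barrier in electronic energy above the reactant at its lowest located minimum at PBE0-D3(BJ)/def2-TZVP//B3LYP-D3(BJ)/def2-SVP in the gas phase.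

Now the two ends of the step, in the same order. The step has a reaction energy of -18.2 kcal/mol in electronic energy between the separate, relaxed molecules of the two sides at B3LYP-D3(BJ)/def2-SVP in the gas phase, and next stands a reaction energy of -15.5 kcal/mol in electronic energy between the separate, relaxed molecules of the two sides at B3LYP/def2-SVP//B3LYP-D3(BJ)/def2-SVP in the gas phase. The group of three carries a reaction energy of -15.8 kcal/mol in electronic energy between the separate, relaxed molecules of the two sides at M06-2X/6-31G(d)//B3LYP-D3(BJ)/def2-SVP in the gas phase, then a reaction energy of -17.0 kcal/mol in electronic energy between the separate, relaxed molecules of the two sides at M06-2X/6-311+G(d,p)//B3LYP-D3(BJ)/def2-SVP in the gas phase, then a reaction energy of -15.9 kcal/mol in electronic energy between the separate, relaxed molecules of the two sides at M06-2X/def2-TZVP//B3LYP-D3(BJ)/def2-SVP in the gas phase. The series closes with a reaction energy of -17.6 kcal/mol in electronic energy between the separate, relaxed molecules of the two sides at PBE0-D3(BJ)/def2-TZVP//B3LYP-D3(BJ)/def2-SVP in the gas phase.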